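The forecaster could see the structures, the bonds that change and what was being asked. It could see no number from the calculation: no energy, no distance, no bond order.

The step, as drawn, runs `c1coc([B:1](c2ccco2)[C@@H:2]2[CH:3]=[CH:8][CH:6]=[CH:9]2)c1>>c1coc([B:1](c2ccco2)[C@@H:3]2[CH:8]=[CH:6][CH:9]=[CH:2]2)c1`. The ring is five-membered. Boron, B1, carries two furyl groups and stands on the saturated ring carbon C2, whose ring neighbours are C3 and C9. On the left of the arrow C3-C8 and C6-C9 are drawn double, and C8 is joined to C6 by a single bond. On the right B1 stands on C3, and the double bonds are drawn as C8-C6 and C2-C9. So B1-C3 forms and B1-C2 breaks, while C3-C8 and C6-C9 drop to single bonds and C2-C9 and C8-C6 rise to double bonds.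

The step drawn here, read from left to right, is a [1,5]-sigmatropic shift of a boryl group around a cyclopentadiene ring.

The molecules on the two sides of this step are the same, though atoms have changed places: the step is degenerate.

What should the summit of this path look like? The forecaster reasoned that identical ends make the path symmetric. It concluded that the transition state should be central, at the midpoint of the path. Boron should bridge C2 and C3 evenly there.

How long should the two partial bonds be? The forecaster expected both to stretch past a normal boron-carbon single bond inside that bridge. It reasoned that symmetry should make the two distances equal.

How high should the climb be? The forecaster pictured the empty p orbital on boron accepting density from the ring carbon it approaches. It reasoned that the oxygens of the furyl groups feed lone-pair density into that same orbital. The forecaster thought that this should leave boron less electron-poor than in a dihydro boryl group. That should weaken the bridging and raise the barrier above that of a bare boryl group. The forecaster concluded that the migration should still be facile.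

Now the calculation. Its saddle point has a single imaginary frequency of 257i cm-1, and the path has a single stage.

What happens to the bond that boron leaves? The path opens with a B1-C2 distance of 1.60 Å at the reactant end of the path. The optimised saddle point shows a B1-C2 distance of 1.76 Å at the transition state. The forecast of 2.02 Å for B1-C2 was 0.26 Å too long.

And the bond that boron makes? The far end of the path has a B1-C3 distance of 1.60 Å at the product end of the path. The saddle point itself has a B1-C3 distance of 1.79 Å at the transition state. The forecast of 2.02 Å for B1-C3 was 0.23 Å too long.

By bond order is meant the Wiberg bond order in the IAO basis, by charge the IAO charge, at B3LYP-D3(BJ)/def2-SVP. With that settled, what does the bonding look like at the saddle point? Around boron the computed structure has a B1-C3 bond order of 0.54 at the transition state and a B1-C2 bond order of 0.57. In the ring it has a C2-C9 bond order of 1.25 and a C3-C8 bond order of 1.29. The other two ring bonds on the list of changes come as a C8-C6 bond order of 1.43 and a C6-C9 bond order of 1.47.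

What do the two ring carbons that trade the boron carry in charge? The starting structure has C2 with a charge of -0.23 e at the reactant end of the path, and beside it stands C3 with a charge of -0.15 e. The saddle point has C2 with a charge of -0.19 e at the transition state, and beside it stands C3 with a charge of -0.19 e.

Where, then, does the saddle point stand along the path? B1-C3 stands at 55% of its change in bond order, and B1-C2 stands at 41% of its change in bond order. On average the two forming and breaking bonds stand at 48% of their change in bond order, and the structure has a synchronicity of 0.85 at the transition state. Of the stretching of the two forming and breaking bonds in the imaginary mode, B1-C3 makes up 54%. The blind forecast that the transition state would be central holds: this is a central transition state.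

That leaves the height of the climb. Unless something else is named, an energy here is an electronic energy at ωB97X-D/def2-SVP on geometries from B3LYP-D3(BJ)/def2-SVP in the gas phase, and a barrier is counted from the minimum at the reactant end of the path. Between the two ends, the computed path has a reaction energy of 0.0 kcal/mol in electronic energy between the minima at the two ends of the path at ωB97X-D/def2-SVP//B3LYP-D3(BJ)/def2-SVP in the gas phase. In the calculation, keeping the structures of the saddle point and of the minima on both sides as B3LYP-D3(BJ)/def2-SVP gave them, the barrier in electronic energy above the minimum at the reactant end of the path in the gas phase is 8.8 kcal/mol at B3LYP-D3(BJ)/def2-SVP, 10.0 kcal/mol at B3LYP/6-31G(d), 9.2 kcal/mol at B3LYP-D3(BJ)/6-31G(d), 7.0 kcal/mol at M06-2X/6-311+G(d,p) and 8.0 kcal/mol at ωB97X-D/def2-SVP. The blind forecast of 13.0 kcal/mol for the barrier in electronic energy above the minimum at the reactant end of the path at ωB97X-D/def2-SVP//B3LYP-D3(BJ)/def2-SVP in the gas phase was 5.0 kcal/mol too high.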